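In `C/[N:5]=[N+:8](\[C:4](=O)O)[CH-:7]C>>C/[N:5]=[N:8]/[CH:7](C)[C:4](=O)O` the bond to be made is C7-C4 and the bond to be broken is C4-N8. The steps classed with this one are steps that start from one molecule, taken from a public data set and computed anew; they share one pattern of bonds with it: a carbon-carbon bond forms and a carbon-nitrogen bond breaks. Of a structure only the changing bonds, and which of them have an atom in common, decide on membership; 10 non-hydrogen atoms is the largest member's size.

The reactant is an open chain built on two nitrogen atoms, N5 and N8, and it is neutral overall, with formal charges of opposite sign on the adjacent atoms N8 and C7. N8 carries the positive charge and three neighbours: N5 by a double bond, C7 by a single bond and C4 by a single bond. C7 carries the negative charge, one hydrogen and a methyl group. C4 is the carbon of a carboxylic acid group, with a doubly bonded oxygen and a hydroxyl group on it. N5 bears a methyl group. In this step C4 exchanges N8 for C7 as its partner. At the saddle point C4, C7 and N8 form a ring of three atoms, and N5 lies outside it. The product is an azo compound with no formal charges, and its new bond is C7-C4: C7 is now a neutral carbon bearing the carboxylic acid group, and N8 is a neutral nitrogen with two neighbours, N5 and C7.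

On geometries from B3LYP-D3(BJ)/def2-SVP throughout: electronic energies in the gas phase, with barriers from the minimum at the reactant end of the path. At B3LYP-D3(BJ)/def2-SVP this step's barrier is 23.0 kcal/mol, at ωB97M-V/def2-TZVP 22.4 kcal/mol: a move by -0.6 kcal/mol. Of its class 155 steps are computed alike: for them that move has a median of +0.3 kcal/mol, and eight of ten lie between -5.1 kcal/mol and +6.3 kcal/mol: this step lies inside that span. +0.3 kcal/mol: so small is the class's median move between B3LYP-D3(BJ)/def2-SVP and ωB97M-V/def2-TZVP; for a next step of this class computed alike the allowance is what matters, 6.0 kcal/mol around the barrier at B3LYP-D3(BJ)/def2-SVP with the median added; eight of ten or more of the counted steps lay inside. Taken as it is, this step's barrier at B3LYP-D3(BJ)/def2-SVP misses the one at ωB97M-V/def2-TZVP by 0.6 kcal/mol; adding the median gives 23.3 kcal/mol and leaves 0.9 kcal/mol: within the allowance; here the barrier at B3LYP-D3(BJ)/def2-SVP taken as it is lies nearer than the sum. The 155 steps counted include this step.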